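The groups on the reacting atoms can be read from the drawing: `C/[CH:4]=[CH:5]/[CH:2]=[CH2:1].O=C1C=CC(=O)[CH:8]=[C:3]1F>>C[C@@H:4]1[CH:5]=[CH:2][CH2:1][C@:3]2(F)C(=O)C=CC(=O)[C@H:8]12`. The step drawn here, read from left to right, is a Diels-Alder reaction. One molecule, `[CH2:1]=[CH:2]/[CH:5]=[CH:4]/C`, holds two carbon-carbon double bonds, C1-C2 and C5-C4, linked through C2-C5. C1 is a methylene end with two hydrogens, C4 bears a methyl group and one hydrogen, and the inner carbons C2 and C5 bear one hydrogen each. The other molecule, `O=C1C=CC(=O)[C:3](F)=[CH:8]1`, is a six-membered ring with two carbonyl groups, and its reacting double bond is C3-C8. C3 bears a fluorine atom and C8 bears a hydrogen; each of these two carbons is bonded to a carbonyl carbon of the ring. Two bonds form: C1-C3 joins the methylene end to the fluorine-bearing carbon, and C4-C8 joins the methyl-bearing carbon to the hydrogen-bearing one. In the same step C1-C2, C5-C4 and C3-C8 each drop to a single bond, and C2-C5 rises to a double bond. New in the product is a six-membered carbon ring, fused to the ring with the carbonyl groups along C3-C8; C3 now bears fluorine and no hydrogen, and C1 is a ring methylene. Both barriers count from the separated molecules, at B3LYP-D3(BJ)/def2-SVP, with geometries and harmonic frequencies of that level, as ideal gases at 298.15 K and 1 atm each; in this class two molecules meet at the saddle point. To reach a free energy of activation the electronic barrier is corrected for zero-point energy, for thermal enthalpy and, through minus the temperature times its change, for entropy. This step has an electronic barrier of 7.1 kcal/mol; in free energy it stands at 22.4 kcal/mol: a correction of +15.3 kcal/mol. Two molecules become one unit at the saddle point, so free motion turns into vibration: the entropy term alone comes to +14.5 kcal/mol. In the 3,917 steps counted for this class the median correction is +15.0 kcal/mol, four in five from +14.2 kcal/mol to +15.8 kcal/mol; this step's correction lies inside that range. An estimate for a further step of the class: its electronic barrier and 15.0 kcal/mol on top, give or take 0.8 kcal/mol; at least four counted steps in five bear that out. 7.1 kcal/mol plus 15.0 kcal/mol makes 22.1 kcal/mol; computed: 22.4 kcal/mol; the gap, 0.3 kcal/mol, lies inside the margin. This step's electronic barrier is better taken from ωB97M-V/def2-TZVP, which on the same geometries gives 14.1 kcal/mol.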